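`C[C@@H:4]1[C:7](=O)[CH:1]=[C:8]1c1c(F)c(F)c(F)c(F)c1F>>C/[CH:4]=[C:8](/c1c(F)c(F)c(F)c(F)c1F)[CH:1]=[C:7]=O`

`C[C@@H:4]1[C:7](=O)[CH:1]=[C:8]1C1CCCC1>>C/[CH:4]=[C:8](/C1CCCC1)[CH:1]=[C:7]=O`

Taken from left to right as drawn, the one reaction is an electrocyclic ring opening of a cyclobutenone to a vinylketene and so is the other.

The two structures differ at one place: the group on C8. The pentafluorophenyl member carries a benzene ring with five fluorine atoms there, the cyclopentyl member a saturated ring of five carbons. On the left-hand side of each reaction stands a four-membered carbon ring holding a ketone and a ring double bond. In ring order, C4 carries the methyl group and a drawn stereocentre, C7 carries the ketone oxygen, C1 carries a hydrogen and is double-bonded to C8, and C8 is bonded back to C4. On the right-hand side the ring is gone and an open chain stands in its place, running C4, C8, C1, C7, with the methyl group at the C4 end and the oxygen at the C7 end.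

The bond changes read the same for both members. C7-C4 breaks. C8-C4 rises to a double bond. C7-C1 rises to a double bond, which gives the ketene end of the chain. C1-C8 drops to a single bond. The stereocentre drawn at C4 is gone on the right-hand side.

The changed group sits directly on C8 on both sides, an atom whose bonds change. On the left-hand side C8 is a ring atom next to C4, one end of the bond that breaks. On the right-hand side C8 is an inner atom of the chain, between C4 and C1.

Reactants and products keep the structures optimised at B3LYP-D3(BJ)/def2-SVP, at whichever level their energy is computed; right-hand side less left-hand side, taken between the reactant and the product, each at its lowest located minimum: that is either member's reaction energy; which member has the lower, that is the more negative, reaction energy is said only for differences above 1.0 kcal/mol; the reaction energies compared are electronic ones, for the gas phase.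

For the reaction energy at M06-2X/def2-TZVP the calculation returns -0.6 kcal/mol for the pentafluorophenyl member and -1.8 kcal/mol for the cyclopentyl member: a difference of 1.2 kcal/mol, and the cyclopentyl member lies lower.

The pentafluorophenyl member's reaction energy at ωB97M-V/def2-TZVP amounts to 1.3 kcal/mol, the cyclopentyl member's to 0.8 kcal/mol; neither is named as the lower, since 0.5 kcal/mol is too close to call.

On paper, the cyclopentyl member's reaction forwards and the pentafluorophenyl member's backwards add up to an exchange, whose energy is the cyclopentyl member's reaction energy less the pentafluorophenyl member's.

As the level changes, the pentafluorophenyl member's reaction energy shifts by +1.9 kcal/mol, the cyclopentyl member's by +2.6 kcal/mol; the difference between the two changes by 0.7 kcal/mol, from -1.2 kcal/mol to -0.5 kcal/mol.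

From 307 reactions of this class 350 pairs were formed and counted: 0.3 kcal/mol is the median size of a difference's change, 2.4 kcal/mol that of a reaction energy's shift; in eight pairs out of ten the change is 0.6 kcal/mol or less; ranking is possible at M06-2X/def2-TZVP for 247 pairs: at ωB97M-V/def2-TZVP the ranking comes out the same in 229, opposite in none, too close to call in 18; this pair was itself counted.

For a pair of the class that was not counted, take the difference at ωB97M-V/def2-TZVP to be its value at M06-2X/def2-TZVP: within 0.6 kcal/mol of that value eight times out of ten; the ranking is kept in 229 of 247 ranked pairs; single reaction energies are shifted at least twice as much, 2.4 kcal/mol against 0.3 kcal/mol in the median; agreement between the two settings is counted; the accuracy of either level is a separate matter.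

This pair's own difference changes by 0.7 kcal/mol between the two settings, outside the rule's 0.6 kcal/mol; and a ranking is possible at M06-2X/def2-TZVP (the cyclopentyl member lower) but not at ωB97M-V/def2-TZVP.

How often such an estimate holds was counted on some computed cases of the class; for further cases it may hold less often.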